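`CC(C)(C)[C@@H:9]1[CH:2]=[C:3](C)[O:5]1>>CC(C)(C)/[CH:9]=[CH:2]/[C:3](C)=[O:5]`

`C[C:3]1=[CH:2][C@@H:9](c2ccncc2)[O:5]1>>C[C:3](/[CH:2]=[CH:9]/c1ccncc1)=[O:5]`

One class holds both reactions shown: taken from left to right as drawn, either one is a four-electron ring opening of a 2H-oxete.

Both reactions share one reacting frame: each left-hand side is a four-membered ring of one oxygen atom and three carbon atoms. In that ring O5 is bonded to C3 and to C9, C3 carries a methyl group and a double bond to C2, and C2 is singly bonded to C9, which carries a hydrogen atom and the varied group. Each right-hand side is an open chain: a methyl ketone with O5 as its carbonyl oxygen on C3, joined through C2 to an alkene end at C9. The O5-C9 bond breaks, and the ring is gone with it. C3-C2 drops to a single bond. O5-C3 rises to a double bond, and C2-C9 rises to a double bond as well. The one changed group is the substituent on C9: a tert-butyl group in the tert-butyl member, a pyridine ring in the 4-pyridyl member. On the left-hand side of each reaction it sits on C9, the ring atom that loses its bond to O5. On the right-hand side it sits on the same atom, now an alkene carbon, next to C2.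

What is compared throughout is the electronic reaction energy in the gas phase; a difference of 1.0 kcal/mol or less is too close to call; above that, the lower reaction energy is the more negative or less positive one; reactants and products keep the structures optimised at B3LYP-D3(BJ)/def2-SVP, at whichever level their energy is computed; for both members the reaction energy is taken between the reactant and the product, each at its lowest located minimum, right-hand side less left-hand side.

Taken at M06-2X/def2-TZVP, the reaction energy is -22.4 kcal/mol in the tert-butyl member's case and -26.2 kcal/mol in the 4-pyridyl member's; the difference comes to 3.8 kcal/mol, and the lower value belongs to the 4-pyridyl member.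

The tert-butyl member's reaction energy at ωB97M-V/def2-TZVP amounts to -22.7 kcal/mol, the 4-pyridyl member's to -25.9 kcal/mol; the difference comes to 3.2 kcal/mol, and the lower value belongs to the 4-pyridyl member.

The 4-pyridyl member's reaction energy less the tert-butyl member's equals the energy of an exchange on paper, in which the 4-pyridyl member's reaction runs forwards and the tert-butyl member's backwards.

Between M06-2X/def2-TZVP and ωB97M-V/def2-TZVP the shifts in reaction energy are -0.3 kcal/mol for the tert-butyl member, +0.3 kcal/mol for the 4-pyridyl member; with its sign, the difference is -3.8 kcal/mol before and -3.2 kcal/mol after the change, 0.6 kcal/mol apart.

The count for this class covers 368 pairs built from 264 reactions: the median sizes are 0.3 kcal/mol for the shift of a reaction energy and 0.4 kcal/mol for the change of a difference; in eight pairs out of ten the change stays at 0.8 kcal/mol or less; 296 pairs can be ranked at M06-2X/def2-TZVP, and at ωB97M-V/def2-TZVP the ranking is unchanged in 280, reversed in none and lost, as too close, in 16; that count includes this pair.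

If a further pair from the class is to be judged, the difference at ωB97M-V/def2-TZVP can be put equal to the one at M06-2X/def2-TZVP, a rule that is off by 0.8 kcal/mol or less eight times out of ten; of the 296 ranked pairs the ranking survives in 280; for a single reaction energy the median shift, 0.3 kcal/mol, is not above the 0.4 kcal/mol by which a difference changes; the counts compare one setting with the other and give no verdict on either level.

For this pair the rule is off by 0.6 kcal/mol, a miss within the 0.8 kcal/mol that covers eight pairs in ten; and the 4-pyridyl member keeps the lower reaction energy from M06-2X/def2-TZVP to ωB97M-V/def2-TZVP.

How often such an estimate holds was counted on some computed cases of the class; for further cases it may hold less often.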